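A first look at the structures goes to the lactone bridge: `C[C@@H]1[C@@H](C)[C@H:9]2[CH:1]=[CH:8][C@@H:7]1[C:3](=O)[O:2]2>>O=[C:3]=[O:2].C[C@@H]1[C@@H](C)[CH:9]=[CH:1][CH:8]=[CH:7]1`.

The reactant `C[C@@H]1[C@@H](C)[C@H:9]2[CH:1]=[CH:8][C@@H:7]1[C:3](=O)[O:2]2` is a six-membered carbon ring made of C9, C1, C8, C7 and the two carbons that bear the methyl groups. The bridge of C3 and O2 spans it between C7 and C9, and C3 carries a carbonyl oxygen. Two bonds break, C7-C3 and C9-O2. C3 leaves with its two oxygens as `O=C=O`, and the ring stays behind as the diene `C[C@H]1[CH:7]=[CH:8][CH:1]=[CH:9][C@@H]1C`. In the drawn products, C8-C1 drops to a single bond, while C1-C9, C7-C8 and O2-C3 each rise to a double bond.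

The step drawn here, read from left to right, is a retro-Diels-Alder loss of carbon dioxide from the bicyclic adduct of a 2-pyrone and an alkene.

How high should the climb be? The forecaster reasoned that extruding carbon dioxide from a bicyclic lactone should be demanding. It argued that the two methyl groups should lower the barrier relative to the parent lactone. The forecaster judged that the entropy term should help and that the transition state should still be tight. The forecaster concluded with one figure for the barrier.

Which bridge bond should stretch further? The forecaster reasoned that C9-O2 should be the weaker and more polar of the two. It thought the carbonyl oxygen on C3 would assist the cleavage of that bond. The forecaster concluded that C9-O2 should stretch further than C7-C3, with a length committed for each.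

What should the transition state look like? The forecaster reasoned that a strongly exergonic step should avoid a late transition state. It concluded that the transition state would be central.

Now the carbon-carbon bond of the bridge. The calculation finds a C7-C3 distance of 1.53 Å at the reactant end of the path, and next comes a C7-C3 distance of 1.78 Å at the transition state. The forecast of 2.10 Å for C7-C3 is 0.32 Å longer than the calculated value.

The carbon-oxygen bond of the bridge comes next. Along the path it shows a C9-O2 distance of 1.45 Å at the reactant end of the path and then a C9-O2 distance of 2.21 Å at the transition state. The forecast of 2.25 Å for C9-O2 is 0.04 Å longer than the calculated value and counts as a hit.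

How high is the climb to that structure? The level is ωB97M-V/def2-TZVP//B3LYP-D3(BJ)/def2-SVP in the gas phase, the energies are given in free energy (harmonic, 1 M) and a barrier is counted from the minimum at the reactant end of the path, unless something else is named. The step as a whole comes out with a reaction energy of -10.4 kcal/mol at ωB97M-V/def2-TZVP//B3LYP-D3(BJ)/def2-SVP in the gas phase, in free energy (harmonic, 1 M), between the minima at the two ends of the path. For the climb itself, the calculation arrives at a barrier of 35.4 kcal/mol at ωB97M-V/def2-TZVP//B3LYP-D3(BJ)/def2-SVP in the gas phase, in free energy (harmonic, 1 M), above the minimum at the reactant end of the path. The blind forecast of 28.0 kcal/mol for the barrier in free energy (harmonic, 1 M) above the minimum at the reactant end of the path at ωB97M-V/def2-TZVP//B3LYP-D3(BJ)/def2-SVP in the gas phase lies 7.4 kcal/mol under the calculated value.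

Next, the bonds themselves. Charges are IAO charges and bond orders are Wiberg bond orders in the IAO basis, at B3LYP-D3(BJ)/def2-SVP. What happens in the ring and in the departing fragment? The ring at this point has a bond order of 1.27 for C7-C8 at the transition state, a bond order of 1.44 for C1-C9 and a bond order of 1.44 for C8-C1. Inside the bridge stands a bond order of 1.51 for O2-C3.

And the two bonds that break? The bond order of C9-O2 at the transition state, 0.26, is smaller than that of C7-C3, 0.60. C7-C3 has covered 37% of the way to its product bond order at the transition state, and C9-O2 has covered 72% of the way to its product bond order. Along the path C9-O2 changes before C7-C3, and along the path the bonds change in one stage.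

Where on the path does the transition state stand? The two breaking bonds have made 54% of their change in bond order on average at the transition state. The blind forecast that the transition state would be central holds: the transition state is central.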